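`c1csc([C:5]#[N+:7][O-:4])c1.C[C:6]#[CH:3]`

Start from the ring: at the saddle point the reacting atoms C5, N7, O4, C3 and C6 form a ring of five atoms, in the step `c1csc([C:5]#[N+:7][O-:4])c1.C[C:6]#[CH:3]>>C[c:6]1[c:5](-c2cccs2)[n:7][o:4][cH:3]1`. As drawn, from left to right, this step is a 1,3-dipolar cycloaddition of a nitrile oxide to an alkyne. Reading the left side: C5 carries the thiophene ring and is triple-bonded to N7, N7 has the positive formal charge, and O4 on N7 has the negative one. In the alkyne, C6 carries the methyl group and C3 its hydrogen. On the right, C5-C6 and O4-C3 are the new bonds, so two bonds form and a ring closes. C5-N7 and C6-C3 are triple bonds on the left and ring bonds on the right. The methyl group stays on C6 and the thiophene ring on C5, so those two groups end up on neighbouring ring atoms.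

How high is the barrier to making C5-C6 and O4-C3? And how far do that number and the reaction energy differ from level to level?

The saddle point and the minima on both sides were optimised at B3LYP-D3(BJ)/def2-SVP, and each other level below is a single point on those structures. Unless something else is named, barriers are counted from the separated molecules and given in electronic energy, in the gas phase, at B3LYP-D3(BJ)/def2-SVP. For this step the calculation has a 12.0 kcal/mol barrier at B3LYP-D3(BJ)/def2-SVP in the gas phase, in electronic energy, above the separated molecules. From reactants to product the step has a -78.3 kcal/mol reaction energy at B3LYP-D3(BJ)/def2-SVP in the gas phase, in electronic energy, between the separate, relaxed molecules of the two sides.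

Keep the functional, swap the basis set. The step now carries a 14.4 kcal/mol barrier at B3LYP-D3(BJ)/def2-TZVP//B3LYP-D3(BJ)/def2-SVP in the gas phase, in electronic energy, above the separated molecules. With B3LYP-D3(BJ)/def2-SVP as the reference, B3LYP-D3(BJ)/def2-TZVP//B3LYP-D3(BJ)/def2-SVP gives a barrier, counted from the separated molecules, that is 2.4 kcal/mol higher, in electronic energy in the gas phase. For reactants to product there is a -72.7 kcal/mol reaction energy at B3LYP-D3(BJ)/def2-TZVP//B3LYP-D3(BJ)/def2-SVP in the gas phase, in electronic energy, between the separate, relaxed molecules of the two sides.

Next, another functional on that same basis set. This choice gives the step a 14.2 kcal/mol barrier at PBE0-D3(BJ)/def2-TZVP//B3LYP-D3(BJ)/def2-SVP in the gas phase, in electronic energy, above the separated molecules. With B3LYP-D3(BJ)/def2-SVP as the reference, PBE0-D3(BJ)/def2-TZVP//B3LYP-D3(BJ)/def2-SVP gives a barrier, counted from the separated molecules, that is 2.2 kcal/mol higher, in electronic energy in the gas phase. Its counterpart for the whole step is a -82.3 kcal/mol reaction energy at PBE0-D3(BJ)/def2-TZVP//B3LYP-D3(BJ)/def2-SVP in the gas phase, in electronic energy, between the separate, relaxed molecules of the two sides.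

Then a third functional, with a basis set of its own. Here the step has a 16.7 kcal/mol barrier at ωB97X-D/6-311+G(d,p)//B3LYP-D3(BJ)/def2-SVP in the gas phase, in electronic energy, above the separated molecules. With B3LYP-D3(BJ)/def2-SVP as the reference, ωB97X-D/6-311+G(d,p)//B3LYP-D3(BJ)/def2-SVP gives a barrier, counted from the separated molecules, that is 4.7 kcal/mol higher, in electronic energy in the gas phase. Reactants to product come out at a -79.6 kcal/mol reaction energy at ωB97X-D/6-311+G(d,p)//B3LYP-D3(BJ)/def2-SVP in the gas phase, in electronic energy, between the separate, relaxed molecules of the two sides.

Last, a fourth functional, again with its own basis set. The step carries a 15.5 kcal/mol barrier at M06-2X/6-31G(d)//B3LYP-D3(BJ)/def2-SVP in the gas phase, in electronic energy, above the separated molecules. Reactants to product come to a -86.4 kcal/mol reaction energy at M06-2X/6-31G(d)//B3LYP-D3(BJ)/def2-SVP in the gas phase, in electronic energy, between the separate, relaxed molecules of the two sides. With B3LYP-D3(BJ)/def2-SVP as the reference, M06-2X/6-31G(d)//B3LYP-D3(BJ)/def2-SVP gives a barrier, counted from the separated molecules, that is 3.5 kcal/mol higher, in electronic energy in the gas phase.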